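Which bonds have to be made and which have to give way in `COC(=O)[CH:6]=[N+:4]=[N-:1].C[C:5]#[C:7]c1ccco1>>COC(=O)[C@@H:6]1[N:4]=[N:1][C:7](c2ccco2)=[C:5]1C`? Two bonds form: C6-C5 and N1-C7. C6-N4 drops to a single bond. C5-C7, drawn triple in the alkyne, is a double bond in the product. C6 carries the ester group and a hydrogen, C5 the methyl group and C7 the furan ring, and the product holds a drawn ring of five atoms: C6, N4, N1, C7 and C5.

As drawn, from left to right, this step is a 1,3-dipolar cycloaddition of a diazo compound to an alkyne.

What has to be known before a barrier for this step means anything? Where the geometry came from, to begin with. The saddle point and the minima on both sides were optimised at B3LYP-D3(BJ)/def2-SVP in gas phase. At that saddle point the reacting atoms form a ring of five atoms, and the carbonyl group on C6 is s-trans. Every other level named below is a single point on those structures. Two questions stay open. How high is the barrier at each level? And how far does each number lie from the one at the level of the geometry?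

Unless something else is named, an energy here is an electronic energy at B3LYP-D3(BJ)/def2-SVP in the gas phase and a barrier is counted from the separated molecules. Start with the level of the geometry itself, where the calculation gives a barrier of 16.6 kcal/mol in electronic energy above the separated molecules at B3LYP-D3(BJ)/def2-SVP in the gas phase. The first single point delivers a barrier of 24.4 kcal/mol in electronic energy above the separated molecules at B3LYP/def2-SVP//B3LYP-D3(BJ)/def2-SVP in the gas phase. Another functional, with its own basis set, brings a barrier of 18.7 kcal/mol in electronic energy above the separated molecules at M06-2X/6-31G(d)//B3LYP-D3(BJ)/def2-SVP in the gas phase. The last functional appears with two basis sets, and for one of them the computed result is a barrier of 20.0 kcal/mol in electronic energy above the separated molecules at ωB97X-D/def2-SVP//B3LYP-D3(BJ)/def2-SVP in the gas phase. For the other, the figure is a barrier of 23.6 kcal/mol in electronic energy above the separated molecules at ωB97X-D/def2-TZVP//B3LYP-D3(BJ)/def2-SVP in the gas phase.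

What of the product side? The level of the geometry has a reaction energy of -46.8 kcal/mol in electronic energy between the separate, relaxed molecules of the two sides at B3LYP-D3(BJ)/def2-SVP in the gas phase. Next to it stands a reaction energy of -39.1 kcal/mol in electronic energy between the separate, relaxed molecules of the two sides at B3LYP/def2-SVP//B3LYP-D3(BJ)/def2-SVP in the gas phase. For the following single point, the calculation shows a reaction energy of -51.7 kcal/mol in electronic energy between the separate, relaxed molecules of the two sides at M06-2X/6-31G(d)//B3LYP-D3(BJ)/def2-SVP in the gas phase. The remaining two entries are a reaction energy of -52.6 kcal/mol in electronic energy between the separate, relaxed molecules of the two sides at ωB97X-D/def2-SVP//B3LYP-D3(BJ)/def2-SVP in the gas phase and a reaction energy of -46.8 kcal/mol in electronic energy between the separate, relaxed molecules of the two sides at ωB97X-D/def2-TZVP//B3LYP-D3(BJ)/def2-SVP in the gas phase.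

That leaves the second question, and the barriers again, taken in the same order. Going from B3LYP-D3(BJ)/def2-SVP to B3LYP/def2-SVP//B3LYP-D3(BJ)/def2-SVP, in electronic energy in the gas phase, raises the barrier, counted from the separated molecules, by 7.8 kcal/mol. For the second single point, going from B3LYP-D3(BJ)/def2-SVP to M06-2X/6-31G(d)//B3LYP-D3(BJ)/def2-SVP, in electronic energy in the gas phase, raises the barrier, counted from the separated molecules, by 2.1 kcal/mol. With the third, going from B3LYP-D3(BJ)/def2-SVP to ωB97X-D/def2-SVP//B3LYP-D3(BJ)/def2-SVP, in electronic energy in the gas phase, raises the barrier, counted from the separated molecules, by 3.4 kcal/mol. Finally, going from B3LYP-D3(BJ)/def2-SVP to ωB97X-D/def2-TZVP//B3LYP-D3(BJ)/def2-SVP, in electronic energy in the gas phase, raises the barrier, counted from the separated molecules, by 7.0 kcal/mol.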